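Student: When the diamine `N#CC(N)N` hands two hydrogens to isobutene, what does the path look like and how high is the barrier?

Tutor: Read the drawn structures before any number. In `C[C:5](C)=[CH2:9]` the carbon C5 bears two methyl groups, and C9 is an unsubstituted methylene end. In `N#C[CH:8](N)[NH2:3]` the carbon C8 carries a cyano group, two amino nitrogens and the hydrogen H8. One of those nitrogens is N3, and it carries H3. The products are `[H]/[N:3]=[C:8](/N)C#N` and `C[CH:5](C)[CH3:9]`. Two bonds form, namely C5-H8 and C9-H3. Two bonds break, namely H8-C8 and H3-N3. C8-N3 rises to a double bond, and C5-C9 drops to a single bond. The reacting atoms C5, H8, C8, N3, H3 and C9 form a ring of six atoms at the transition state.

What would one expect from the structures alone? The forecaster reasoned that H3 would travel like a proton and H8 like a hydride. It reasoned that a proton arriving at C9 would leave positive charge on C5, where the two methyl groups should carry it best. A hydride leaving at the outset would, in the forecaster's view, put negative charge on the bare C9 with nothing to support it. The forecaster concluded that H3-N3 would change before H8-C8, so that the path would cross a single saddle yet run in two stages. The forecaster judged that the barrier should be high because the alkene is unactivated and the hydrogen source neutral, and it thought that the two amino groups would ease it somewhat. The saddle was expected to sit near the middle of the path.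

Now walk along the path itself. Two conventions come at the start: barriers are counted from the complex of the two partners; unless something else is named they are given in electronic energy, in the gas phase, at B3LYP-D3(BJ)/def2-SVP, and the bond orders are of Wiberg's kind, in the IAO basis. Look at the reactant end, where both hydrogens still belong to the diamine: at 2% of the stretch of the path in which the bonds change the electronic energy at B3LYP-D3(BJ)/def2-SVP in the gas phase is 12.7 kcal/mol above the complex of the two partners, with C5-H8 at 1.84 Å (bond order 0.06), C9-H3 at 2.05 Å (0.04), H8-C8 at 1.11 Å (0.83), H3-N3 at 1.03 Å (0.88). The next thing to look for is the top of the climb. There the calculation finds a barrier in electronic energy above the complex of the two partners at B3LYP-D3(BJ)/def2-SVP in the gas phase that comes to 36.9 kcal/mol. Single-point energies on the same geometries yield a barrier in electronic energy above the complex of the two partners at ωB97M-V/def2-TZVP//B3LYP-D3(BJ)/def2-SVP in the gas phase that comes to 48.4 kcal/mol. On the height, the blind forecast of 36.0 kcal/mol for the barrier in electronic energy above the complex of the two partners at B3LYP-D3(BJ)/def2-SVP in the gas phase came out 0.9 kcal/mol too low, which counts as a hit. Where on the path does this summit lie? The blind forecast that the transition state would be central holds: judged by how far the bond changes have come, the transition state is central.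

Beyond the summit, look at where H8 and H3 stand between their old and their new partners: at 74% of the stretch of the path in which the bonds change the electronic energy at B3LYP-D3(BJ)/def2-SVP in the gas phase is 15.5 kcal/mol above the complex of the two partners, with C5-H8 at 1.09 Å (bond order 0.85), C9-H3 at 1.11 Å (0.84), H8-C8 at 1.75 Å (0.08), H3-N3 at 1.66 Å (0.11). Do the two hydrogens cross in separate episodes? As for the shape of the path, the blind forecast that the path would run in two stages does not hold: along the path the bonds change in one stage. That leaves the sequence of the two breaking bonds: the forecast that H3-N3 would change before H8-C8 along the path stays open: the calculation does not settle it.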